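`CC(C)[C@@H:8]([CH2:3][CH:7]=[CH2:1])[CH:5]=[CH2:4]>>CC(C)/[CH:8]=[CH:5]/[CH2:4][CH2:1][CH:7]=[CH2:3]`

`CO[C@@H:8]([CH2:3][CH:7]=[CH2:1])[CH:5]=[CH2:4]>>CO/[CH:8]=[CH:5]/[CH2:4][CH2:1][CH:7]=[CH2:3]`

The pair shown is made of two reactions of a single class: from left to right as drawn, a Cope rearrangement each time.

The isopropyl member and the methoxy member differ in one group: an isopropyl group in the one, a methoxy group in the other. On the left-hand side of each reaction stands an open-chain diene in which C8 carries that group, one hydrogen, a vinyl unit of C5 and C4, and an allyl unit of C3, C7 and C1. On the right-hand side stands an open chain with the atoms C3, C7, C1, C4, C5 and C8 in a row, and the changed group at its C8 end. The right-hand side has a new bond C1-C4, and the bond C3-C8 is lost. C7-C3 and C8-C5 rise to double bonds; C1-C7 and C5-C4 drop to single bonds. On both sides the changed group is bonded directly to C8, an atom whose bonds change, and on the right-hand side C8 is an alkene carbon.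

Neither kind of energy has structures of its own: structures and harmonic frequencies are those of B3LYP-D3(BJ)/def2-SVP; the reaction energies compared come from the single level B3LYP-D3(BJ)/def2-SVP, for the gas phase; a difference of 1.0 kcal/mol or less is too close to call; above that, the lower reaction energy is the more negative or less positive one; either member's reaction energy is a difference between the reactant and the product, each at its lowest located minimum: right-hand side less left-hand side; free energy is meant at 298.15 K, with each molecule as an ideal gas at 1 atm.

Taken in electronic energy, the reaction energy is -2.6 kcal/mol in the isopropyl member's case and -4.2 kcal/mol in the methoxy member's; the methoxy member's reaction energy is the lower of the two, by 1.6 kcal/mol.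

In free energy, -3.7 kcal/mol is computed as the reaction energy of the isopropyl member, -3.4 kcal/mol as that of the methoxy member; neither is named as the lower, since 0.3 kcal/mol is too close to call.

The methoxy member's reaction energy less the isopropyl member's equals the energy of an exchange on paper, in which the methoxy member's reaction runs forwards and the isopropyl member's backwards.

On going from electronic energy to free energy the reaction energy of the isopropyl member shifts by -1.1 kcal/mol, the one of the methoxy member by +0.8 kcal/mol: the difference goes from -1.6 kcal/mol to +0.3 kcal/mol, a change of 1.9 kcal/mol.

In this class, where 218 pairs of 172 reactions are counted, by size, reaction energies shift by 0.6 kcal/mol in the median and differences change by 0.7 kcal/mol; eight in ten differences change by no more than 1.1 kcal/mol; ranking is possible in electronic energy for 157 pairs: in free energy the ranking comes out the same in 135, opposite in none, too close to call in 22; this pair was itself counted.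

For a pair of the class that was not counted, the difference in electronic energy serves as the estimate in free energy, to within 1.1 kcal/mol eight times out of ten; the lower member stays the lower in 135 of 157 pairs that can be ranked; here the difference is no steadier than a single reaction energy, whose median shift is 0.6 kcal/mol against 0.7 kcal/mol; whether the harmonic treatment is right in itself, these counts do not say.

Carried over unchanged, this pair's difference would be off by 1.9 kcal/mol, outside the 1.1 kcal/mol allowed; in electronic energy the lower reaction energy belongs to the methoxy member; in free energy the call is too close.

How often such an estimate holds was counted on some computed cases of the class; for further cases it may hold less often.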